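`O=c1o[cH:1][cH:4][cH:9][cH:7]1.COC(=O)[C:2]#[C:8]C(F)(F)F`

On the board we have an ester group on C2 and a trifluoromethyl group on C8 of the alkyne, while on the pyrone the ring oxygen sits on C1 and the lactone carbonyl carbon is bonded to C7: `O=c1o[cH:1][cH:4][cH:9][cH:7]1.COC(=O)[C:2]#[C:8]C(F)(F)F>>COC(=O)[C:2]1=[C:8](C(F)(F)F)[C@H:1]2OC(=O)[C@@H:7]1[CH:9]=[CH:4]2`. We see two bonds form, C7-C2 and C1-C8, and C9-C4 rises to a double bond, while C7-C9 and C4-C1 drop to single bonds. The triple bond of the alkyne stays behind as a double bond in the bridged product.

As drawn, from left to right, this step is a Diels-Alder reaction of a 2-pyrone with an alkyne.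

Let us ask what one might have said from these structures alone. The forecaster expected a favorable electronic match between a diene with a donor oxygen and a doubly activated alkyne. That match should put the barrier below that of an unactivated cycloaddition. The forecaster reasoned as well that the flat pyrone would have to pucker and give up its delocalization at some cost. For the whole step, the forecaster argued that turning two pi bonds into two sigma bonds would be strongly favorable. It reasoned that the product would pay for the lost conjugation of the pyrone and for its bicyclic lactone bridge. The step should be clearly exothermic and should fall moderately short of an ordinary addition of a diene to an alkyne.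

Now we fix our convention: barriers are counted from the separated molecules; unless something else is named they are given in electronic energy, in the gas phase, at ωB97M-V/def2-TZVP//B3LYP-D3(BJ)/def2-SVP. The calculation gives a barrier of 15.8 kcal/mol in electronic energy above the separated molecules at ωB97M-V/def2-TZVP//B3LYP-D3(BJ)/def2-SVP in the gas phase. The blind forecast of 21.0 kcal/mol for the barrier in electronic energy above the separated molecules at ωB97M-V/def2-TZVP//B3LYP-D3(BJ)/def2-SVP in the gas phase came out 5.2 kcal/mol too high.

We keep this saddle point and change the kind of energy. The next entry on our board is a barrier of 16.4 kcal/mol in electronic energy with zero-point energy above the separated molecules at ωB97M-V/def2-TZVP//B3LYP-D3(BJ)/def2-SVP in the gas phase. The enthalpy of activation is the heat content of the saddle point minus that of the separated molecules, with the vibrational and thermal terms included. For this quantity we write down a barrier of 16.1 kcal/mol in enthalpy above the separated molecules at ωB97M-V/def2-TZVP//B3LYP-D3(BJ)/def2-SVP in the gas phase. Turning to free energy, we have a barrier of 31.0 kcal/mol in free energy (harmonic, 1 atm) above the separated molecules at ωB97M-V/def2-TZVP//B3LYP-D3(BJ)/def2-SVP in the gas phase. The Grimme treatment of the low modes brings us to a barrier of 31.3 kcal/mol in free energy (low modes after Grimme, 1 atm) above the separated molecules at ωB97M-V/def2-TZVP//B3LYP-D3(BJ)/def2-SVP in the gas phase. The other standard state gives a barrier of 29.1 kcal/mol in free energy (harmonic, 1 M) above the separated molecules at ωB97M-V/def2-TZVP//B3LYP-D3(BJ)/def2-SVP in the gas phase. With both choices in place we arrive at a barrier of 29.4 kcal/mol in free energy (low modes after Grimme, 1 M) above the separated molecules at ωB97M-V/def2-TZVP//B3LYP-D3(BJ)/def2-SVP in the gas phase.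

Now we hold the geometries and vary the level: the barrier in electronic energy above the separated molecules in the gas phase, always with the saddle point and the minima on both sides as optimised at B3LYP-D3(BJ)/def2-SVP, comes to 11.5 kcal/mol at B3LYP-D3(BJ)/def2-SVP, 21.3 kcal/mol at B3LYP/6-31G(d), 16.5 kcal/mol at M06-2X/def2-TZVP, 12.1 kcal/mol at PBE0-D3(BJ)/def2-TZVP and 15.8 kcal/mol at ωB97M-V/def2-TZVP. Set against the geometries' own level, going from B3LYP-D3(BJ)/def2-SVP to B3LYP/6-31G(d)//B3LYP-D3(BJ)/def2-SVP, in electronic energy in the gas phase, raises the barrier, counted from the separated molecules, by 9.8 kcal/mol. Likewise, going from B3LYP-D3(BJ)/def2-SVP to M06-2X/def2-TZVP//B3LYP-D3(BJ)/def2-SVP, in electronic energy in the gas phase, raises the barrier, counted from the separated molecules, by 5.0 kcal/mol. The remaining comparison is that going from B3LYP-D3(BJ)/def2-SVP to PBE0-D3(BJ)/def2-TZVP//B3LYP-D3(BJ)/def2-SVP, in electronic energy in the gas phase, moves the barrier, counted from the separated molecules, by 0.6 kcal/mol, which counts as about the same.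

Where does the step lead? We note a reaction energy in electronic energy between the minima at the two ends of the path at B3LYP-D3(BJ)/def2-SVP in the gas phase that comes to -33.3 kcal/mol. We then have a reaction energy in electronic energy between the minima at the two ends of the path at ωB97M-V/def2-TZVP//B3LYP-D3(BJ)/def2-SVP in the gas phase that comes to -38.3 kcal/mol. The calculation also has a reaction energy in electronic energy between the separate, relaxed molecules of the two sides at ωB97M-V/def2-TZVP//B3LYP-D3(BJ)/def2-SVP in the gas phase that comes to -47.4 kcal/mol. The blind forecast of -28.0 kcal/mol for the reaction energy in electronic energy between the separate, relaxed molecules of the two sides at ωB97M-V/def2-TZVP//B3LYP-D3(BJ)/def2-SVP in the gas phase came out 19.4 kcal/mol too high.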